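`C[C:2](C)([NH:8][NH:6]N)[CH3:9]`

A tert-butyl group sits on N8 at one end of a chain of three nitrogen atoms in the reactant, `C[C:2](C)([CH3:9])[NH:8][NH:6]N`, and its central carbon C2 bears the methyl carbon C9 beside two further methyl groups. The reaction as drawn is `C[C:2](C)([NH:8][NH:6]N)[CH3:9]>>C[C-:2](C)/[NH+:8]=[N:6]\N.[CH4:9]`. A carbon-hydrogen bond forms, a carbon-carbon bond breaks, a hydrogen-nitrogen bond breaks and a nitrogen-nitrogen single bond becomes a double bond: this pattern the step shares with the other members of its class, steps that start from one molecule, all from a public data set, all recomputed alike. The class takes in which changing bonds share an atom and leaves out all else in a structure; in size the members go up to 10 non-hydrogen atoms. N8 bears one hydrogen and stands between C2 and N6. N6, the central nitrogen of the chain, bears H6 and the terminal amino group. H6 and C9 start on the two neighbours of N8. The C2-C9 bond breaks and the N6-H6 bond breaks, and the new C9-H6 bond joins that methyl carbon to that hydrogen in methane, `C`. What is new in the other product, `C[C-:2](C)/[NH+:8]=[N:6]\N`, is the double bond between N8 and N6. There N8 bears its hydrogen and a formal positive charge, C2 bears two methyl groups and a formal negative charge, and N6 bears the amino group and no hydrogen. On geometries from B3LYP-D3(BJ)/def2-SVP throughout: electronic energies in the gas phase, with barriers from the minimum at the reactant end of the path. 71.3 kcal/mol at M06-2X/def2-TZVP, 71.0 kcal/mol at ωB97M-V/def2-TZVP: this step's barrier moves by -0.3 kcal/mol between the two. Eight of ten of the 57 steps of its class computed alike show a move between -0.5 kcal/mol and +0.4 kcal/mol, with a median of 0.0 kcal/mol: this step lies inside that span. A small median move, 0.0 kcal/mol: the allowance is what to mind; take the barrier at M06-2X/def2-TZVP of a next step computed alike and add the median of its class; the barrier at ωB97M-V/def2-TZVP should lie within 0.5 kcal/mol of that: the sum lay that near in eight of ten or more of the steps counted. This step's own barriers, 71.3 kcal/mol at M06-2X/def2-TZVP and 71.0 kcal/mol at ωB97M-V/def2-TZVP, differ by 0.3 kcal/mol; the sum with the median, 71.3 kcal/mol, is 0.3 kcal/mol off, within the allowance. The 57 steps counted include this step.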